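`COC(=O)c1ccc([C@@H](C)[CH:5]=[O+:2][BH3-:6])cc1`

Of H6-C5 and B6-H6, which has to be made and which broken in `COC(=O)c1ccc([C@@H](C)[CH:5]=[O+:2][BH3-:6])cc1>>COC(=O)c1ccc([C@@H](C)[CH2:5][O:2][BH2:6])cc1`?

The step drawn here, read from left to right, is a hydride shift from boron to carbon in the Lewis adduct of a borane and a carbonyl compound.

H6-C5 is the bond that forms, and B6-H6 is the bond that breaks. H6 stands on boron on the left of the arrow and on carbon on the right. C5-O2 drops to a single bond. B6-O2 is drawn as a single bond on both sides.

What does the molecule on the left hold at its reacting atoms? It is one molecule, with O2 bonded to B6 and doubly bonded to C5. O2 carries the formal positive charge and B6 the formal negative charge. B6 bears three hydrogens, H6 among them, and has O2 as its fourth neighbour. C5 bears one hydrogen, O2 and a carbon stereocentre.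

What lies beyond those atoms? The stereocentre next to C5 holds a methyl group, a hydrogen and a benzene ring. That six-membered ring carries a methyl ester group para to the stereocentre. None of these atoms bears a label, and no bond changes there. The stereocentre is drawn with one configuration on both sides of the arrow.

What is new on the right? The product is a neutral molecule with no formal charges. C5 now bears two hydrogens, the former H6 and the one it held already, beside O2 and the stereocentre. B6 bears two hydrogens and O2, three neighbours in all. O2 links C5 and B6.

Geometries from B3LYP-D3(BJ)/def2-SVP; on them electronic energies in the gas phase, barriers from the reactant at its lowest located minimum.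

14.8 kcal/mol at M06-2X/def2-TZVP, 14.9 kcal/mol at ωB97M-V/def2-TZVP: this step's barrier moves by +0.1 kcal/mol between the two.

Over 30 steps of the class, computed alike, that change has a median of +0.1 kcal/mol; its middle eight tenths run from -0.2 kcal/mol to +0.5 kcal/mol: this step lies inside that span.

A small median move, +0.1 kcal/mol: on a next step of this class computed alike allow for 0.4 kcal/mol around the barrier at M06-2X/def2-TZVP with the median added: so near the sum came to the barrier at ωB97M-V/def2-TZVP in eight of ten or more of these steps.

On this step itself 14.8 kcal/mol with the median added gives 14.9 kcal/mol, 0.0 kcal/mol from the 14.9 kcal/mol at ωB97M-V/def2-TZVP: within that allowance.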